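Bonds to sort out in `N#[C:3][CH2:9][C:5](=O)[O:8]N>>O=[C:5]=[CH2:9].N#[C:3][O:8]N`: O8-C3 to make, C9-C3 and C5-O8 to break. Sorted by what happens to the bonds, this step stands with steps that start from one molecule, from two public data sets, recomputed alike, in which likewise a carbon-oxygen bond forms, a carbon-carbon bond breaks, a carbon-oxygen bond breaks and a carbon-carbon single bond becomes a double bond. For the class it counts which bonds change and which of them share an atom, nothing else in the molecule; no member has more than 10 non-hydrogen atoms.

The reactant is one open chain, with no ring as drawn. C9 is a methylene carbon with two hydrogens, and it stands between two carbons. On one side is C3, the carbon of a cyano group, triple-bonded to its nitrogen. On the other side is C5, a carbonyl carbon that bears its double-bonded oxygen and a single bond to O8. O8 is the ester-type oxygen, and its second bond goes to the nitrogen of an amino group. Along the chain, C3 and O8 stand three bonds apart. The cyano group has to leave C9 and end up on O8. At the saddle point the reacting atoms C3, C9, C5 and O8 form a ring of four atoms. C9-C5 rises to a double bond. Two molecules come out of the step. One is ketene, `[CH2:9]=[C:5]=O`, in which C5 now bears its oxygen and C9 with cumulated double bonds. The other is `N#[C:3][O:8]N`, in which the cyano group now sits on oxygen, with O8 bridging C3 and the amino nitrogen.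

On geometries from B3LYP-D3(BJ)/def2-SVP throughout: electronic energies in the gas phase, with barriers from the minimum at the reactant end of the path. At M06-2X/def2-TZVP this step's barrier is 91.1 kcal/mol, at ωB97M-V/def2-TZVP 90.2 kcal/mol: a move by -0.9 kcal/mol. Eight of ten of the 343 steps of its class computed alike show a move between -3.1 kcal/mol and -0.5 kcal/mol, with a median of -2.2 kcal/mol: this step lies inside that span. For a next step computed alike expect the barrier at ωB97M-V/def2-TZVP within 1.7 kcal/mol of its barrier at M06-2X/def2-TZVP plus the class's median: it held in eight of ten or more of these steps. If nothing is added, this step's barrier at M06-2X/def2-TZVP is 0.9 kcal/mol off the one at ωB97M-V/def2-TZVP; the sum with the median, 88.9 kcal/mol, is 1.3 kcal/mol off, within the allowance; here the barrier at M06-2X/def2-TZVP taken as it is lies nearer than the sum. This step belongs to the 343 steps counted.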